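Student: If a paper quotes one barrier for this cycloaddition, how far does that number depend on the level at which it was evaluated?

Tutor: Let us begin with the two molecules as drawn. In `[CH:7]#[N+:8][NH-:6]` three atoms stand in a row: the carbon C7, which bears one hydrogen, the central nitrogen N8 with a formal positive charge, and the end nitrogen N6, which bears one hydrogen and a formal negative charge. In `CC(C)O[CH:9]=[CH2:4]` the double bond C4-C9 has an unsubstituted methylene end, C4, and an end C9 that carries the isopropoxy group through its oxygen. The product is `CC(C)O[C@H:9]1[NH:6][N:8]=[CH:7][CH2:4]1`. Reading it against the reactants, C7-C4 forms and N6-C9 forms, so the carbon end of the three-atom unit joins the methylene carbon and N6 joins the carbon that bears the oxygen. C4-C9 drops to a single bond, and the triple bond drawn between C7 and N8 is drawn as a double bond in the product. At the saddle point the reacting atoms form a ring of five atoms.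

The saddle point and the minima on both sides were optimised at B3LYP-D3(BJ)/def2-SVP; each of the other levels is a single point on those structures. Before any energy, the convention: energies are given in electronic energy at B3LYP-D3(BJ)/def2-SVP in the gas phase, unless something else is named, and a barrier is counted from the separated molecules.

What does going from the geometry's own level to each of the others do to the barrier? I take the levels by their names. To start, set against B3LYP-D3(BJ)/def2-SVP, B3LYP/def2-SVP//B3LYP-D3(BJ)/def2-SVP raises the barrier, counted from the separated molecules, by 4.4 kcal/mol, both in electronic energy in the gas phase. Next, set against B3LYP-D3(BJ)/def2-SVP, M06-2X/6-31G(d)//B3LYP-D3(BJ)/def2-SVP raises the barrier, counted from the separated molecules, by 2.5 kcal/mol, both in electronic energy in the gas phase. With the other basis set, set against B3LYP-D3(BJ)/def2-SVP, M06-2X/def2-TZVP//B3LYP-D3(BJ)/def2-SVP raises the barrier, counted from the separated molecules, by 5.4 kcal/mol, both in electronic energy in the gas phase. Then, set against B3LYP-D3(BJ)/def2-SVP, PBE0-D3(BJ)/def2-TZVP//B3LYP-D3(BJ)/def2-SVP raises the barrier, counted from the separated molecules, by 1.1 kcal/mol, both in electronic energy in the gas phase. To close the series, set against B3LYP-D3(BJ)/def2-SVP, ωB97M-V/def2-TZVP//B3LYP-D3(BJ)/def2-SVP raises the barrier, counted from the separated molecules, by 3.9 kcal/mol, both in electronic energy in the gas phase.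

How high, then, is the barrier itself at each of these levels? In the same order, on the geometries optimised at B3LYP-D3(BJ)/def2-SVP, the saddle point's and those of the minima on both sides, the barrier in electronic energy above the separated molecules in the gas phase comes to 3.7 kcal/mol at B3LYP-D3(BJ)/def2-SVP, 8.1 kcal/mol at B3LYP/def2-SVP, 6.2 kcal/mol at M06-2X/6-31G(d), 9.1 kcal/mol at M06-2X/def2-TZVP, 4.8 kcal/mol at PBE0-D3(BJ)/def2-TZVP and 7.6 kcal/mol at ωB97M-V/def2-TZVP.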